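In `F[C:9](=[CH2:2])/[C:3](Cl)=[CH:4]\[CH3:7]>>F/[C:9]([CH3:2])=[C:3](\Cl)[CH:4]=[CH2:7]`, H7-C2 has to form and H7-C7 has to break. H7 leaves the methyl carbon C7 and arrives on C2, the methylene end of the chain C7, C4, C3, C9, C2. The drawn structures also shift the double bonds: C7-C4 rises to a double bond and C3-C9 rises to a double bond, while C4-C3 drops to a single bond and C9-C2 drops to a single bond. Fluorine stays on C9 and chlorine on C3. The step drawn here, read from left to right, is a [1,5]-sigmatropic hydrogen shift.

Where do the geometries come from? The saddle point and the minima on both sides were optimised at B3LYP-D3(BJ)/def2-SVP, and every other level here is a single point on those geometries.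

How high is the barrier for carrying H7 from C7 to C2? The setting, unless another is named: electronic energy, B3LYP-D3(BJ)/def2-SVP, the gas phase, with a barrier measured from the reactant at its lowest located minimum. The passage of H7 meets a 36.5 kcal/mol barrier at B3LYP-D3(BJ)/def2-SVP in the gas phase, in electronic energy, above the reactant at its lowest located minimum.

What do the other levels give for this same saddle point? Take them one functional after another, each with its two basis sets. The first single point returns a 36.9 kcal/mol barrier at B3LYP-D3(BJ)/6-31G(d)//B3LYP-D3(BJ)/def2-SVP in the gas phase, in electronic energy, above the reactant at its lowest located minimum. The next pair opens with a 39.0 kcal/mol barrier at M06-2X/6-31G(d)//B3LYP-D3(BJ)/def2-SVP in the gas phase, in electronic energy, above the reactant at its lowest located minimum. Its other basis set gives a 39.1 kcal/mol barrier at M06-2X/def2-TZVP//B3LYP-D3(BJ)/def2-SVP in the gas phase, in electronic energy, above the reactant at its lowest located minimum. The final pair opens with a 37.8 kcal/mol barrier at ωB97X-D/def2-SVP//B3LYP-D3(BJ)/def2-SVP in the gas phase, in electronic energy, above the reactant at its lowest located minimum. Its other basis set gives a 38.0 kcal/mol barrier at ωB97X-D/def2-TZVP//B3LYP-D3(BJ)/def2-SVP in the gas phase, in electronic energy, above the reactant at its lowest located minimum.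

Now the reaction energies. What separates product and reactant, level by level, in the same order? The step as drawn starts from a -1.4 kcal/mol reaction energy at B3LYP-D3(BJ)/def2-SVP in the gas phase, in electronic energy, between the reactant and the product, each at its lowest located minimum. The first single point has a -1.7 kcal/mol reaction energy at B3LYP-D3(BJ)/6-31G(d)//B3LYP-D3(BJ)/def2-SVP in the gas phase, in electronic energy, between the reactant and the product, each at its lowest located minimum. The next pair opens with a -1.7 kcal/mol reaction energy at M06-2X/6-31G(d)//B3LYP-D3(BJ)/def2-SVP in the gas phase, in electronic energy, between the reactant and the product, each at its lowest located minimum. Its other basis set gives a -2.4 kcal/mol reaction energy at M06-2X/def2-TZVP//B3LYP-D3(BJ)/def2-SVP in the gas phase, in electronic energy, between the reactant and the product, each at its lowest located minimum. The final pair opens with a -1.6 kcal/mol reaction energy at ωB97X-D/def2-SVP//B3LYP-D3(BJ)/def2-SVP in the gas phase, in electronic energy, between the reactant and the product, each at its lowest located minimum. Its other basis set gives a -2.6 kcal/mol reaction energy at ωB97X-D/def2-TZVP//B3LYP-D3(BJ)/def2-SVP in the gas phase, in electronic energy, between the reactant and the product, each at its lowest located minimum.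

How far does each barrier stand from the one at the level of the geometry? The levels keep their order. For the first single point, from B3LYP-D3(BJ)/def2-SVP to B3LYP-D3(BJ)/6-31G(d)//B3LYP-D3(BJ)/def2-SVP the barrier, counted from the reactant at its lowest located minimum, moves by 0.4 kcal/mol: the two values count as about the same; both barriers are in electronic energy in the gas phase. In the next pair, from B3LYP-D3(BJ)/def2-SVP to M06-2X/6-31G(d)//B3LYP-D3(BJ)/def2-SVP the barrier, counted from the reactant at its lowest located minimum, rises by 2.5 kcal/mol; both barriers are in electronic energy in the gas phase. With that pair's other basis set, from B3LYP-D3(BJ)/def2-SVP to M06-2X/def2-TZVP//B3LYP-D3(BJ)/def2-SVP the barrier, counted from the reactant at its lowest located minimum, rises by 2.6 kcal/mol; both barriers are in electronic energy in the gas phase. In the final pair, from B3LYP-D3(BJ)/def2-SVP to ωB97X-D/def2-SVP//B3LYP-D3(BJ)/def2-SVP the barrier, counted from the reactant at its lowest located minimum, rises by 1.3 kcal/mol; both barriers are in electronic energy in the gas phase. With its other basis set, from B3LYP-D3(BJ)/def2-SVP to ωB97X-D/def2-TZVP//B3LYP-D3(BJ)/def2-SVP the barrier, counted from the reactant at its lowest located minimum, rises by 1.5 kcal/mol; both barriers are in electronic energy in the gas phase.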